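`F[C:3]1=[CH:4][CH:7]=[CH:8][C@H:5]1[SiH3:1]>>F[C@:3]1([SiH3:1])[CH:4]=[CH:7][CH:8]=[CH:5]1`

`N#CC[C:3]1=[CH:4][CH:7]=[CH:8][C@H:5]1[SiH3:1]>>N#CC[C@:3]1([SiH3:1])[CH:4]=[CH:7][CH:8]=[CH:5]1`

Read from left to right, both reactions drawn here are of one class: each is a [1,5]-sigmatropic shift of a silyl group around a cyclopentadiene ring.

Same in both: a cyclopentadiene ring, running C3, C4, C7, C8, C5 and back to C3, with a silyl group on C5, the saturated ring carbon, which also carries a hydrogen. In each reaction the Si1-C3 bond forms and the Si1-C5 bond breaks. C3-C4 and C7-C8 each drops to a single bond. C4-C7 and C5-C8 each rises to a double bond. One group differs: the fluoro member has a fluorine on C3, and the cyanomethyl member has a cyanomethyl group there, attached through its methylene carbon. The changed group sits directly on C3, the atom that gains the bond to silicon, and C3 is the ring neighbour of C5, the atom that loses it. Each product is again a cyclopentadiene, now with C3 as its saturated carbon, bearing both the silyl group and the changed group.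

Either member's barrier starts from the reactant at its lowest located minimum; two barriers that lie 1.0 kcal/mol or less apart count as too close to call; no structure is optimised anew for the other kind of energy: geometries and harmonic frequencies are those of B3LYP-D3(BJ)/def2-SVP; every barrier below is computed at B3LYP-D3(BJ)/def2-SVP in the gas phase; 298.15 K and 1 atm, ideal gas, are the conditions of the free energies.

The fluoro member comes to a barrier of 19.8 kcal/mol in electronic energy, the cyanomethyl member to one of 15.4 kcal/mol, a gap of 4.4 kcal/mol with the cyanomethyl member as the lower.

In free energy the barrier is 20.1 kcal/mol for the fluoro member and 16.3 kcal/mol for the cyanomethyl member; the gap is 3.8 kcal/mol, and the lower barrier is the cyanomethyl member's.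

Between electronic energy and free energy the two barriers move by +0.3 kcal/mol (the fluoro member) and +0.9 kcal/mol (the cyanomethyl member); the gap between the two, counted as the cyanomethyl member's barrier less the fluoro member's, changes from -4.4 kcal/mol to -3.8 kcal/mol, by 0.6 kcal/mol.

Among 132 counted pairs that 107 reactions of the class form, a barrier's move has a median size of 0.5 kcal/mol, a gap's move one of 0.3 kcal/mol, and eight of ten gaps move by no more than 0.6 kcal/mol; of the 98 pairs whose gap is called in electronic energy, the order is kept in free energy by 93, turned round by none and too close to call for 5; the count holds this pair too.

Turning to a further pair of the class, the estimate of the gap in free energy is the gap in electronic energy, to within 0.6 kcal/mol in eight cases of ten; a single barrier moves further, though by less than twice as much: 0.5 kcal/mol in the median against 0.3 kcal/mol; how true the harmonic treatment is lies outside these numbers.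

With 0.6 kcal/mol, the move of this pair's gap lies within the 0.6 kcal/mol that eight of ten keep; and the order stands: the lower barrier is the cyanomethyl member's in electronic energy and in free energy.

How often such an estimate holds was counted on some computed cases of the class; for further cases it may hold less often.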